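What do we mean by "the barrier" for the step below, and how high is it?

Start with the drawing: `c1cncc([C:8]2=[CH:6][CH2:4]C[CH2:7]2)c1>>c1cncc([C:8]2=[CH:7]C[CH:4]=[CH:6]2)c1.[H][H]`. The pyridine ring sits on C8, and C8 is doubly bonded to C6 in a five-membered ring. C6 is joined to C4, which carries H4, and C8 is joined to C7, which carries H7. Reading across the arrow, H7-H4 forms, while H7-C7 and C4-H4 break. C7-C8 and C6-C4 each rise to a double bond, and C8-C6 drops to a single bond.

As drawn, from left to right, this step is a loss of dihydrogen from a five-membered ring (a 1,4-elimination across the ring).

From the structures alone, one would expect a hard step. The forecaster reasoned that the two hydrogens would have to swing together across the five-membered ring. It thought that much of the breaking of C4-H4 and H7-C7 would come before H7-H4 gained strength. The forecaster judged that the pyridine ring would help only slightly. It also reasoned that trading C4-H4 and H7-C7 for H7-H4 and one extra carbon-carbon pi bond would cost energy, and it expected the conjugation gained in the diene to win back only part of that cost.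

Now to your question, since one saddle point can be quoted as several numbers. What follows is electronic energy at ωB97M-V/def2-TZVP on geometries from B3LYP-D3(BJ)/def2-SVP in the gas phase wherever nothing else is named, with each barrier counted from the reactant at its lowest located minimum. The calculation finds a 64.6 kcal/mol barrier in electronic energy above the reactant at its lowest located minimum at ωB97M-V/def2-TZVP//B3LYP-D3(BJ)/def2-SVP in the gas phase. The blind forecast of 62.0 kcal/mol for the barrier in electronic energy above the reactant at its lowest located minimum at ωB97M-V/def2-TZVP//B3LYP-D3(BJ)/def2-SVP in the gas phase lies 2.6 kcal/mol under the calculated value.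

Next, we change the kind of energy. Zero-point energy is the vibrational energy that a molecule keeps even in its lowest state. Going from electronic energy to electronic energy with zero-point energy at B3LYP-D3(BJ)/def2-SVP in the gas phase lowers the barrier, counted from the reactant at its lowest located minimum, by 5.1 kcal/mol. The barrier of this kind is a 59.5 kcal/mol barrier in electronic energy with zero-point energy above the reactant at its lowest located minimum at ωB97M-V/def2-TZVP//B3LYP-D3(BJ)/def2-SVP in the gas phase.

Enthalpy is the next kind, and here we have a 59.2 kcal/mol barrier in enthalpy above the reactant at its lowest located minimum at ωB97M-V/def2-TZVP//B3LYP-D3(BJ)/def2-SVP in the gas phase. For free energy, the value is a 59.9 kcal/mol barrier in free energy (harmonic, 1 atm) above the reactant at its lowest located minimum at ωB97M-V/def2-TZVP//B3LYP-D3(BJ)/def2-SVP in the gas phase. Seen as a shift, going from electronic energy to free energy (harmonic, 1 atm) at B3LYP-D3(BJ)/def2-SVP in the gas phase lowers the barrier, counted from the reactant at its lowest located minimum, by 4.7 kcal/mol. Turning to the treatment of low modes, we have a 59.9 kcal/mol barrier in free energy (low modes after Grimme, 1 atm) above the reactant at its lowest located minimum at ωB97M-V/def2-TZVP//B3LYP-D3(BJ)/def2-SVP in the gas phase. Changing the standard state brings a 59.9 kcal/mol barrier in free energy (harmonic, 1 M) above the reactant at its lowest located minimum at ωB97M-V/def2-TZVP//B3LYP-D3(BJ)/def2-SVP in the gas phase. With both changes in place, the entry is a 59.9 kcal/mol barrier in free energy (low modes after Grimme, 1 M) above the reactant at its lowest located minimum at ωB97M-V/def2-TZVP//B3LYP-D3(BJ)/def2-SVP in the gas phase.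

And where does the count begin? Each barrier so far starts from the reactant at its lowest located minimum. The minimum at the reactant end of the path is a starting point of its own, and from there the calculation has a 64.6 kcal/mol barrier in electronic energy above the minimum at the reactant end of the path at ωB97M-V/def2-TZVP//B3LYP-D3(BJ)/def2-SVP in the gas phase.

Finally, we look at the far end of the step, with a reaction energy in electronic energy between the separate, relaxed molecules of the two sides at ωB97M-V/def2-TZVP//B3LYP-D3(BJ)/def2-SVP in the gas phase that comes to 33.1 kcal/mol. The blind forecast of 27.0 kcal/mol for the reaction energy in electronic energy between the separate, relaxed molecules of the two sides at ωB97M-V/def2-TZVP//B3LYP-D3(BJ)/def2-SVP in the gas phase lies 6.1 kcal/mol under the calculated value.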